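Two members to start with: the chloro member `Cl[C:9]#[N+:3][O-:5].O=S(=O)(c1ccc(Cl)cc1)[C:2]#[N:8]>>O=S(=O)(c1ccc(Cl)cc1)[c:2]1[o:5][n:3][c:9](Cl)[n:8]1` and the cyano member `N#C[C:9]#[N+:3][O-:5].O=S(=O)(c1ccc(Cl)cc1)[C:2]#[N:8]>>N#C[c:9]1[n:3][o:5][c:2](S(=O)(=O)c2ccc(Cl)cc2)[n:8]1`. Both run the same reaction, and so do the other two, so I'll read the atoms once, on the cyano member. In `N#C[C:9]#[N+:3][O-:5]`, C9 carries the group, N3 stands next to it with a formal plus charge, and O5 sits on N3 with a formal minus charge. C9 and O5 are the outer atoms of that three-atom unit. The partner, `O=S(=O)(c1ccc(Cl)cc1)[C:2]#[N:8]`, is the same molecule in all four members: C2 is bonded to the sulfonyl sulfur and triple-bonded to the terminal nitrogen N8.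

Two bonds form, C9-N8 and O5-C2, and nothing is drawn as breaking. The reacting atoms form a ring of five atoms at the transition state, and that holds for every member. In the product, `N#C[c:9]1[n:3][o:5][c:2](S(=O)(=O)c2ccc(Cl)cc2)[n:8]1`, the ring runs C9, N3, O5, C2, N8. Oxygen ends up on the carbon that bears the sulfonyl group, and the varying group ends up on the ring carbon between N3 and N8.

What differs? The group on C9, and nothing else. The other two members have `[O-:5][N+:3]#[C:9]Br` for bromo and `C[C:9]#[N+:3][O-:5]` for methyl. That group sits directly on a reacting atom in all four, and C9 is always the atom that takes up the bond to N8. As drawn, the members fall into two pairs: chloro and bromo put a halogen atom on C9, while cyano and methyl put a carbon there. Note for later: the chloro member has chlorine in two places, on C9 and on the phenyl ring of the partner. The one on the phenyl ring belongs to every member and plays no part in the variation.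

So the open questions: how high is each barrier, and which other quantity changes from member to member along with it? The new bonds at the transition state, the charge on C9, or the energy of the overall reaction?

Barriers now, and one convention for my later self: unless something else is named, barriers are counted from the separated molecules and given in electronic energy, in the gas phase, at ωB97M-V/def2-TZVP//B3LYP-D3(BJ)/def2-SVP. In rising order of the barrier in electronic energy above the separated molecules at ωB97M-V/def2-TZVP//B3LYP-D3(BJ)/def2-SVP in the gas phase: the chloro member, 7.4 kcal/mol; the methyl member, 8.8 kcal/mol, and the bromo member, 9.2 kcal/mol, about the same; the cyano member, 13.8 kcal/mol. Across the series the spread comes to a range of 6.4 kcal/mol between the lowest and the highest value of the barrier in electronic energy above the separated molecules at ωB97M-V/def2-TZVP//B3LYP-D3(BJ)/def2-SVP in the gas phase in the series.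

Next, the transition state itself. For the notes, by bond order is meant the Wiberg bond order in the IAO basis, by charge the IAO charge, at B3LYP-D3(BJ)/def2-SVP. In the calculation, the transition state is early in all four members. How do the two new bonds stand against each other in the halogen pair? C9-N8 and O5-C2 are about equally far along at the transition state of the chloro member, and at the transition state of the bromo member, C9-N8 and O5-C2 are about equally far along. The methyl member gets the same answer: C9-N8 and O5-C2 are about equally far along at the transition state of the methyl member.

Now the actual distances, one bond at a time. For C9-N8, in rising order of the length of C9-N8 at the transition state: the cyano member, 2.03 Å; the methyl member, 2.10 Å, and the bromo member, 2.11 Å, and the chloro member, 2.12 Å, about the same. The optimised structures give O5-C2 with an O5-C2 distance of 2.13 Å at the transition state of the methyl member and an O5-C2 distance of 2.17 Å at the transition state of the bromo member. The same bond appears with an O5-C2 distance of 2.20 Å at the transition state of the chloro member and an O5-C2 distance of 2.22 Å at the transition state of the cyano member. Does the O5-C2 distance go along with the barrier?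

Among the four members, in two of the three pairs that differ in both, the lower barrier in electronic energy above the separated molecules at ωB97M-V/def2-TZVP//B3LYP-D3(BJ)/def2-SVP in the gas phase goes with the shorter O5-C2 distance at the transition state, in the other one with the longer: the two do not go one way together; in two further pairs the barrier differs though that distance does not.

Now the charge on C9, the atom bearing the group. In rising order of the charge on C9 at the transition state: the bromo member, -0.04 e; the chloro member, 0.02 e; the cyano member, 0.08 e; the methyl member, 0.14 e. Does that charge go along with the barrier?

Among the four members, in three of the five pairs that differ in both, the lower barrier in electronic energy above the separated molecules at ωB97M-V/def2-TZVP//B3LYP-D3(BJ)/def2-SVP in the gas phase goes with the more negative charge on C9 at the transition state, in the other two with the more positive: the two do not go one way together.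

One quantity left: the energy of the overall reaction, from the separate molecules to the ring. In rising order of the reaction energy in electronic energy between the separate, relaxed molecules of the two sides at ωB97M-V/def2-TZVP//B3LYP-D3(BJ)/def2-SVP in the gas phase: the chloro member, -70.0 kcal/mol; the bromo member, -66.5 kcal/mol; the methyl member, -62.3 kcal/mol; the cyano member, -59.2 kcal/mol. Does the reaction energy go along with the barrier here?

Among the four members, in every pair that differs in both, the lower barrier in electronic energy above the separated molecules at ωB97M-V/def2-TZVP//B3LYP-D3(BJ)/def2-SVP in the gas phase goes with the lower reaction energy between the separate, relaxed molecules of the two sides.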